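The bonds to make and break carry their atom labels in the reaction as drawn: `[C-:1]#[O+:4].C/[C:6](=N/N)[N:2](C)O>>C/[C:6](=N/N)[C:1](=[O:4])[N:2](C)O`. A carbon-carbon bond forms, a carbon-nitrogen bond forms, a carbon-nitrogen bond breaks and a carbon-oxygen triple bond becomes a double bond: this pattern the step shares with the other members of its class, steps that start from two molecules, all from a public data set, all recomputed alike. In the steps of one class the same bonds change and the same ones share an atom; the members have at most 10 non-hydrogen atoms.

One molecule is carbon monoxide, `[C-:1]#[O+:4]`: C1 is triply bonded to O4, with the formal negative charge on C1 and the formal positive charge on O4. The other molecule, `C/[C:6](=N/N)[N:2](C)O`, is an open chain built around C6. That carbon carries three substituents: a methyl group, a double bond to a nitrogen that bears an amino group, and N2. N2 bears a methyl group and a hydroxyl group as well as its single bond to C6. That single bond, N2-C6, is the one that breaks. Both new bonds go to C1: C1-C6 forms, and N2-C1 forms. C1-O4 drops to a double bond. At the saddle point, three of the four labelled atoms form a ring, and the fourth lies outside it. What is new in the product, `C/[C:6](=N/N)[C:1](=[O:4])[N:2](C)O`, is a carbonyl group: C1 now bears O4, C6 and N2, and with N2 it makes an amide link, with the formal charges gone.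

Geometries from B3LYP-D3(BJ)/def2-SVP; on them electronic energies in the gas phase, barriers from the separated molecules. Between M06-2X/def2-TZVP and ωB97M-V/def2-TZVP this step's barrier moves by +1.3 kcal/mol: from 62.0 kcal/mol to 63.3 kcal/mol. That move has a median of +0.5 kcal/mol in its class (68 steps computed alike) and runs from -0.4 kcal/mol to +1.3 kcal/mol in eight of ten: this step lies at the upper edge of that span. A small median move, +0.5 kcal/mol: the allowance is what to mind; for a next step computed alike expect the barrier at ωB97M-V/def2-TZVP within 0.9 kcal/mol of its barrier at M06-2X/def2-TZVP plus the class's median: eight of ten or more of the counted steps lay inside. Taken as it is, this step's barrier at M06-2X/def2-TZVP misses the one at ωB97M-V/def2-TZVP by 1.3 kcal/mol; adding the median gives 62.5 kcal/mol and leaves 0.8 kcal/mol: within the allowance. This step belongs to the 68 steps counted.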